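`C[C:8]1=[C:5](F)[CH2:9][C:4](=O)[O:7][CH2:6]1>>C[C:8]([C:5](F)=[CH2:9])=[CH2:6].O=[C:4]=[O:7]`

`C[C:8]1=[C:5](c2c(F)c(F)c(F)c(F)c2F)[CH2:9][C:4](=O)[O:7][CH2:6]1>>C[C:8]([C:5](c1c(F)c(F)c(F)c(F)c1F)=[CH2:9])=[CH2:6].O=[C:4]=[O:7]`

The pair shown is made of two reactions of a single class: each time, from left to right as drawn, a retro-hetero-Diels-Alder loss of carbon dioxide from a 3,6-dihydro-2-pyranone to a diene.

The fluoro member and the pentafluorophenyl member both start from one molecule and end with two. On the left-hand side of each stands a six-membered ring of five carbons and one oxygen. Going round it, the ring oxygen O7 is bonded to the carbonyl carbon C4 and to the methylene carbon C6; C4 also carries the methylene carbon C9, C6 is bonded to C8, and C8 is double-bonded to C5, which closes the ring through C9. C8 carries a methyl group.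

On the right-hand side of each stand carbon dioxide, built from C4, O7 and the carbonyl oxygen, and an open-chain diene, built from C5, C6, C8 and C9 with their groups.

To get from one drawing to the other, the ring has to open in two places: C9-C4 breaks and C6-O7 breaks. C9-C5 rises to a double bond. C8-C6 rises to a double bond. O7-C4 rises to a double bond. C5-C8 drops to a single bond.

The one group that is changed stands on C5: a fluorine atom in the fluoro member, a pentafluorophenyl ring in the pentafluorophenyl member, joined there through one of its carbons. C5 is an atom whose bonds change, and the group stays on it on both sides. On the left-hand side C5 is a ring alkene carbon, next to C9. On the right-hand side it is an inner carbon of the diene, bonded to C8 and to the methylene end C9. C6 lies one atom further off, beyond C8.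

A difference of 1.0 kcal/mol or less is too close to call; above that, the lower reaction energy is the more negative or less positive one; only the level changes; the reaction energies stay electronic and in the gas phase; right-hand side less left-hand side, taken between the separate, relaxed molecules of the two sides: that is either member's reaction energy; the same structures, those optimised at B3LYP-D3(BJ)/def2-SVP, are used at both levels.

The fluoro member's reaction energy at B3LYP-D3(BJ)/def2-SVP amounts to 1.7 kcal/mol, the pentafluorophenyl member's to 5.1 kcal/mol, so that the fluoro member lies 3.4 kcal/mol lower.

For the reaction energy at ωB97M-V/def2-TZVP the calculation returns 0.7 kcal/mol for the fluoro member and 3.4 kcal/mol for the pentafluorophenyl member; the difference comes to 2.7 kcal/mol, and the lower value belongs to the fluoro member.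

The pentafluorophenyl member's reaction energy less the fluoro member's equals the energy of an exchange on paper, in which the pentafluorophenyl member's reaction runs forwards and the fluoro member's backwards.

Putting ωB97M-V/def2-TZVP in place of B3LYP-D3(BJ)/def2-SVP shifts the fluoro member's reaction energy by -1.0 kcal/mol and the pentafluorophenyl member's by -1.7 kcal/mol: the difference goes from +3.4 kcal/mol to +2.7 kcal/mol, a change of 0.7 kcal/mol.

In this class, where 388 pairs of 307 reactions are counted, a reaction energy shifts by 1.3 kcal/mol in the median, a difference by 0.4 kcal/mol (sizes only); eight in ten differences change by 1.3 kcal/mol at most; of 286 pairs with a lower member at B3LYP-D3(BJ)/def2-SVP, that member is still the lower at ωB97M-V/def2-TZVP in 255, the other one in none, and the call is too close in 31; the pairs counted for the class include this pair.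

If a pair is a new one of this class, no correction is applied: the difference at B3LYP-D3(BJ)/def2-SVP is taken over at ωB97M-V/def2-TZVP, and eight times out of ten that misses by 1.3 kcal/mol or less; of the 286 ranked pairs the ranking survives in 255; single reaction energies are shifted at least twice as much, 1.3 kcal/mol against 0.4 kcal/mol in the median; agreement between the two settings is counted; the accuracy of either level is a separate matter.

For this pair the rule is off by 0.7 kcal/mol, a miss within the 1.3 kcal/mol that covers eight pairs in ten; the fluoro member stays the lower member, at B3LYP-D3(BJ)/def2-SVP and at ωB97M-V/def2-TZVP.

How often such an estimate holds was counted on some computed cases of the class; for further cases it may hold less often.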